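The forecaster's first thought on seeing `[C@@H](c1cc(Cl)cc(c1)Cl)(O[C@@H]1[C@@H]([N:4](C)CCC1)c1ccccc1)CO.[Br:2][CH2:3]C=C>>C=C[CH2:3][N@@+:4]1(C)CCC[C@H](O[C@H](CO)c2cc(Cl)cc(Cl)c2)[C@@H]1c1ccccc1.[Br-:2]` was of charge: it reasoned that two neutral molecules would turn into a cation and an anion. In kind, the step is a substitution of halide by a tertiary amine. What would that cost? The forecaster reasoned that the whole price of separating charge would fall on the barrier.

Now you weigh the structures as it did. What would pull the barrier down? The forecaster reasoned that bromide would leave readily. It expected the vinyl group beside C3 to help as well. It thought that attraction between the two partners would also ease the climb. The hydroxyl group might reach the departing bromine and give further help. What would push the other way? The forecaster judged that the phenyl group next to N4 would make the attack dearer. The ether substituent one atom further along should add to that cost. The forecaster judged the two sides against each other to reach its figure for the barrier.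

And the geometry? The forecaster reasoned that the need to separate charge would keep the transition state late. It expected C3-Br2 to be strongly stretched there. It thought that the groups around N4 would keep N4-C3 from getting any tighter. That forming bond should remain longer than its final length.

Now to the numbers. Behind both geometries and energies stands OrbMol v2, which is a neural network potential. One convention comes next: gas-phase electronic energy is meant, counted from the separate molecules, unless noted.

How high is the climb? The calculation returns a 17.7 kcal/mol barrier. The blind guess of 13.0 kcal/mol for the barrier lay 4.7 kcal/mol too low. The path started from a single starting conformer.

Now the two changing bonds at the transition state. GFN2-xTB yielded the Wiberg bond orders and the charges. The calculation assigns a bond order of 0.36 for N4-C3 in the transition structure and a bond order of 0.43 for C3-Br2. Where has the charge gone? The substrate has given up charge at the transition state, and the allyl bromide has taken up charge at the saddle point.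

Take the forming bond next. The computed structure shows N4-C3 at 1.98 Å in the transition state. The forecast of 2.12 Å for N4-C3 proved 0.14 Å too long. In the product you find N4-C3 of length 1.52 Å at the product end.

And the breaking bond? The reactant has a C3-Br2 separation of 1.96 Å at the start of the path, and the computed saddle point shows C3-Br2 at 2.57 Å at the transition state. The guess of 2.48 Å for C3-Br2 was 0.09 Å too short. The potential mimics ωB97M-V with def2-TZVPD.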